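Exam question: how does the addition of the two partners below run along its path, from the separate structures to the new ring?

The reaction as drawn is `Cl/[CH:1]=[CH:5]/[CH:2]=[O:6].CO/[CH:8]=[CH:9]\C>>CO[C@H:8]1[O:6][CH:2]=[CH:5][C@H:1](Cl)[C@H:9]1C`. The step drawn here, read from left to right, is a hetero-Diels-Alder reaction of a heterodiene with an alkene.

Read the groups off the structures first. In `Cl/[CH:1]=[CH:5]/[CH:2]=[O:6]` a chlorine atom sits on C1, and C1 is double-bonded to C5. C5 is joined to C2, which carries O6 as the oxygen of an aldehyde group. In `CO/[CH:8]=[CH:9]\C` a methoxy group sits on C8, a methyl group sits on C9, and a double bond joins C8 to C9. The product holds a ring of six atoms, one of them oxygen. In that ring O6 is joined to C2 and C8, and C9 is joined to C8 and C1. The chlorine atom stays on C1, the methoxy group on C8 and the methyl group on C9.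

Two bonds form, C1-C9 and O6-C8. C5-C2 rises to a double bond, C1-C5 drops to a single bond, C2-O6 drops to a single bond and C9-C8 drops to a single bond. The transition state on this path is the exo one, with the methyl group as reference, and its reacting atoms form a ring of six atoms, as the calculation has it. What the drawn structures leave open is where the transition state lies and how the two new bonds relate along the path.

Throughout, unless something else is named, barriers are counted from the complex of the two partners and given in electronic energy, in the gas phase, at B3LYP-D3(BJ)/def2-SVP, and the charges are IAO charges and the bond orders are of Wiberg's kind, in the IAO basis.

The atoms to watch are C1 and C9, then O6 and C8. At 2% of the stretch of the path in which the bonds change, the electronic energy at B3LYP-D3(BJ)/def2-SVP in the gas phase is 9.0 kcal/mol above the complex of the two partners, with C1-C9 at 2.62 Å (bond order 0.07), O6-C8 at 2.61 Å (0.04).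

Where does the transition state lie? The transition state is reached at 41% of the stretch of the path in which the bonds change. The calculation gives a barrier that comes to 19.4 kcal/mol in electronic energy above the complex of the two partners at B3LYP-D3(BJ)/def2-SVP in the gas phase, and beside it stands a barrier that comes to 23.4 kcal/mol in electronic energy above the complex of the two partners at ωB97M-V/def2-TZVP//B3LYP-D3(BJ)/def2-SVP in the gas phase. Is this transition state early or late, judged by its bond orders? Early or late is judged here by the bond orders: on average the two forming bonds have come 36% of their way at the transition state (early under 40%, late over 60%), which makes it early; the place on the way, in per cent of the stretch, is a second measure.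

The path runs in one stage. Do C1-C9 and O6-C8 change together or one after the other? Along the path O6-C8 lags behind C1-C9. By what point has each bond passed the middle of its change? C1-C9 has made half of its change by 41% of the stretch of the path in which the bonds change, and O6-C8 has made half of its change by 65% of that stretch.

Then C1-C9 and O6-C8 are the bonds to read again. At 50% of the stretch of the path in which the bonds change, the electronic energy at B3LYP-D3(BJ)/def2-SVP in the gas phase is 17.6 kcal/mol above the complex of the two partners, with C1-C9 at 1.90 Å (bond order 0.66), O6-C8 at 2.21 Å (0.29). At 50% of that stretch the path is not yet at its end: the energy there lies 46.6 kcal/mol above the minimum at the product end of the path. For the step the calculation finds a reaction energy that comes to -29.0 kcal/mol in electronic energy between the minima at the two ends of the path at B3LYP-D3(BJ)/def2-SVP in the gas phase.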